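The reaction `C[C:5](=O)[O:7]/[CH:9]=[CH:3]/N>>C[C:5](=O)[CH:3](N)[CH:9]=[O:7]` starts from a chain in which an acetyl group sits on O7, O7 sits on C9, and C9 is joined by a double bond to C3, which bears an amino group. The steps of one class all share one pattern of changing bonds between the same elements; in this step a carbon-carbon bond forms, a carbon-oxygen bond breaks, a carbon-oxygen single bond becomes a double bond and a carbon-carbon double bond becomes a single bond; the members are steps that start from one molecule, taken from a public data set and computed anew. The sorting looks at the changing bonds and at which of them share an atom, at nothing beyond in the molecule; the members hold up to 10 non-hydrogen atoms. The reactant `C[C:5](=O)[O:7]/[CH:9]=[CH:3]/N` is an enol ester and, read from the nitrogen, an enamine as well. C9 and C3 each carry one hydrogen, and C5, the carbonyl carbon of the acetyl group, carries a methyl group and a carbonyl oxygen besides O7. Along the chain, O7 and C9 stand between C5 and C3. In the same step C5-C3 forms and C5-O7 breaks, so the acetyl group passes from O7 to C3 within the one molecule. C9-O7 rises to a double bond and C9-C3 drops to a single bond. At the saddle point C5, O7, C9 and C3 make up a ring of four atoms. The product `C[C:5](=O)[CH:3](N)[CH:9]=[O:7]` is new at three atoms: C9 now heads an aldehyde group with O7 as its oxygen, C5 is a ketone carbon, and C3 is a saturated carbon bearing hydrogen, the amino group, the ketone carbon and the aldehyde carbon. Barriers from the minimum at the reactant end of the path, in electronic energy, in the gas phase, on geometries optimised at B3LYP-D3(BJ)/def2-SVP. This step's barrier reads 57.2 kcal/mol at B3LYP/def2-SVP and 55.4 kcal/mol at B3LYP-D3(BJ)/def2-SVP, a move by -1.8 kcal/mol. Its class, 82 steps computed alike, has a median of -0.6 kcal/mol for that change, with eight of ten from -1.8 kcal/mol to -0.1 kcal/mol: this step lies at the lower edge of that span. The class's median move, -0.6 kcal/mol, is smaller than the allowance, so it is the allowance that counts; for a next step of this class computed alike, add the class's median to its barrier at B3LYP/def2-SVP and allow 1.2 kcal/mol either way for the barrier at B3LYP-D3(BJ)/def2-SVP: eight of ten or more of the counted steps lay inside. Left as it stands, this step's 57.2 kcal/mol at B3LYP/def2-SVP lies 1.8 kcal/mol from its barrier at B3LYP-D3(BJ)/def2-SVP; the class's median added gives a sum of 56.6 kcal/mol, 1.2 kcal/mol away: within the allowance. The 82 steps counted include this step.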